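I look at `CC(C)c1cccc([C:3]2=[CH:6][C:5](=[O:7])[C:4](=[O:2])[O:8]2)c1` first. The ring of this drawn molecule has five atoms. C4 carries O2 as a carbonyl group and sits between O8 and C5. C5 carries O7, so two carbonyl groups stand side by side. C3 bears the aryl ring with its isopropyl group, and C3 is double-bonded to C6.

I write the step as drawn: `CC(C)c1cccc([C:3]2=[CH:6][C:5](=[O:7])[C:4](=[O:2])[O:8]2)c1>>CC(C)c1cccc([C:3]([CH:6]=[C:5]=[O:7])=[O:8])c1.[C-:4]#[O+:2]`.

The step drawn here, read from left to right, is a loss of carbon monoxide from a furan-2,3-dione to an alpha-oxoketene.

Two bonds break: O8-C4 and C4-C5. C4 leaves with O2. O8-C3 rises to a double bond, C6-C3 drops to a single bond, and C5-C6 rises to a double bond.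

How high is the climb? The forecaster reasoned that the two adjacent carbonyl groups would repel each other and make C4 cheaper to remove. It thought the two breaking sigma bonds should outweigh that, with only partial repayment from the forming triple bond of carbon monoxide and the new pi bonds.

And how does the step end? The forecaster judged that two ordinary sigma bonds traded for one very strong triple bond and a ketene should roughly balance. It expected an uphill tilt from a high-energy ketene that aryl conjugation would only partly repay.

Now I commit to numbers. What follows is electronic energy at ωB97M-V/def2-TZVP on geometries from B3LYP-D3(BJ)/def2-SVP in the gas phase wherever nothing else is named, with each barrier counted from the reactant at its lowest located minimum.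

The calculation gives a 28.6 kcal/mol barrier in electronic energy above the reactant at its lowest located minimum at ωB97M-V/def2-TZVP//B3LYP-D3(BJ)/def2-SVP in the gas phase.

The blind forecast of 32.0 kcal/mol for the barrier in electronic energy above the reactant at its lowest located minimum at ωB97M-V/def2-TZVP//B3LYP-D3(BJ)/def2-SVP in the gas phase came out 3.4 kcal/mol too high.

Where does the count start? The minimum at the reactant end of the path is a starting point of its own, and from there I get a 28.5 kcal/mol barrier in electronic energy above the minimum at the reactant end of the path at ωB97M-V/def2-TZVP//B3LYP-D3(BJ)/def2-SVP in the gas phase.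

Next I keep the geometries and change the level. The barrier in electronic energy above the reactant at its lowest located minimum in the gas phase, always with the saddle point and the minima on both sides as optimised at B3LYP-D3(BJ)/def2-SVP, comes to 28.9 kcal/mol at B3LYP-D3(BJ)/def2-SVP, 28.3 kcal/mol at B3LYP/6-31G(d), 27.9 kcal/mol at B3LYP-D3(BJ)/6-31G(d), 25.9 kcal/mol at B3LYP-D3(BJ)/def2-TZVP and 28.6 kcal/mol at ωB97M-V/def2-TZVP.

I take the shifts one at a time. Set against B3LYP-D3(BJ)/def2-SVP, B3LYP/6-31G(d)//B3LYP-D3(BJ)/def2-SVP moves the barrier, counted from the reactant at its lowest located minimum, by 0.6 kcal/mol, which counts as about the same, both in electronic energy in the gas phase. Then, set against B3LYP-D3(BJ)/def2-SVP, B3LYP-D3(BJ)/6-31G(d)//B3LYP-D3(BJ)/def2-SVP moves the barrier, counted from the reactant at its lowest located minimum, by 1.0 kcal/mol, which counts as about the same, both in electronic energy in the gas phase. And set against B3LYP-D3(BJ)/def2-SVP, B3LYP-D3(BJ)/def2-TZVP//B3LYP-D3(BJ)/def2-SVP lowers the barrier, counted from the reactant at its lowest located minimum, by 3.0 kcal/mol, both in electronic energy in the gas phase.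

The continuum media come at the end of this list. Going from the gas phase to a conductor-like polarizable continuum model of toluene at B3LYP-D3(BJ)/def2-SVP, in electronic energy, raises the barrier, counted from the reactant at its lowest located minimum, by 1.8 kcal/mol. Then, going from the gas phase to the SMD (solvation model based on density) continuum model of toluene at B3LYP-D3(BJ)/def2-SVP, in electronic energy, raises the barrier, counted from the reactant at its lowest located minimum, by 3.0 kcal/mol. Then, going from the gas phase to a conductor-like polarizable continuum model of acetonitrile at B3LYP-D3(BJ)/def2-SVP, in electronic energy, raises the barrier, counted from the reactant at its lowest located minimum, by 3.3 kcal/mol. And going from the gas phase to the SMD (solvation model based on density) continuum model of acetonitrile at B3LYP-D3(BJ)/def2-SVP, in electronic energy, raises the barrier, counted from the reactant at its lowest located minimum, by 4.5 kcal/mol.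

Where does the step lead?

The step has a 12.8 kcal/mol reaction energy in electronic energy between the minima at the two ends of the path at ωB97M-V/def2-TZVP//B3LYP-D3(BJ)/def2-SVP in the gas phase.

The step shows a 14.9 kcal/mol reaction energy in electronic energy between the separate, relaxed molecules of the two sides at ωB97M-V/def2-TZVP//B3LYP-D3(BJ)/def2-SVP in the gas phase.

The blind forecast of 6.0 kcal/mol for the reaction energy in electronic energy between the separate, relaxed molecules of the two sides at ωB97M-V/def2-TZVP//B3LYP-D3(BJ)/def2-SVP in the gas phase came out 8.9 kcal/mol too low.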